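In `[N-:7]=[N+:4]=[O:8].C[Si](C)(C)C[C:2]#[CH:3]>>C[Si](C)(C)C[c:2]1[o:8][n:4][n:7][cH:3]1`, the bonds to be made are O8-C2 and N7-C3. As drawn, from left to right, this step is a 1,3-dipolar cycloaddition of nitrous oxide to an alkyne.

Nitrous oxide, `[N-:7]=[N+:4]=[O:8]`, is a chain of three atoms, drawn with a double bond N4-N7 and a double bond O8-N4. The formal negative charge stands on the terminal nitrogen N7, the formal positive charge on the central nitrogen N4, and the oxygen O8 at the other end of the chain carries no formal charge. The alkyne, `[CH:3]#[C:2]C[Si](C)(C)C`, has its triple bond C2-C3 at the end of the carbon chain: C3 bears a hydrogen, and C2 bears a methylene group, which is bonded to the silicon of a trimethylsilyl group. The oxygen O8 bonds to the substituted carbon C2, and the terminal nitrogen N7 bonds to C3, the carbon with the hydrogen. The product, `C[Si](C)(C)C[c:2]1[cH:3][n:7][n:4][o:8]1`, has a five-membered ring of O8, N4, N7, C3 and C2 and carries no formal charges. In its alternating drawing, O8-N4 drops to a single bond and C2-C3 is a double bond.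

Every barrier is taken from the separated molecules; every barrier here is an electronic energy at B3LYP-D3(BJ)/def2-SVP; nothing was optimised in a solvent model: the gas-phase geometries are kept, and the energy in such a model is computed on them as they are. For this step the calculation gives a barrier of 21.8 kcal/mol in the gas phase and of 23.6 kcal/mol in a conductor-like polarizable continuum model of acetonitrile, a shift of +1.8 kcal/mol with the change of medium. With 119 steps of this class counted, the shifts centre on a median of +1.8 kcal/mol, with eight of ten inside +1.4 kcal/mol to +2.3 kcal/mol; this step is one of the counted; it lies within that span. As for a further step of this class, to get the barrier in the conductor-like model of acetonitrile, add 1.8 kcal/mol to the one in the gas phase; the margin on that is 0.5 kcal/mol, the span's greatest distance from the median; the margin is as wide as the shift scatters in the class and says nothing of a model's accuracy. Put to this step, the rule gives 21.8 kcal/mol plus 1.8 kcal/mol, or 23.6 kcal/mol: to the tenth the barrier computed in the conductor-like model of acetonitrile; without the 1.8 kcal/mol of the rule the gap is 1.8 kcal/mol.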